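Question: follow the cycloaddition `[CH2:2]=[N+:7]=[N-:9].C[C:6](C=O)=[CH2:8]>>C[C@@:6]1(C=O)[CH2:2][N:7]=[N:9][CH2:8]1` along its computed path and say where the transition state lies, what the barrier is, and whether the two new bonds close together or one after the other.

At the reactant end nothing has changed yet, and two separate molecules lie side by side. One is `[CH2:2]=[N+:7]=[N-:9]`, a chain of three atoms in which the methylene carbon C2 is joined to the central nitrogen N7, which carries the formal positive charge, and N7 is joined to the terminal nitrogen N9, which carries the formal negative charge. The other is `C[C:6](C=O)=[CH2:8]`, an alkene whose carbon C6 bears a methyl group and an aldehyde group, while C8 is a plain methylene end. The product `C[C@@:6]1(C=O)[CH2:2][N:7]=[N:9][CH2:8]1` is a ring of five atoms. Reading the two sides against each other, C2-C6 forms and N9-C8 forms. C2-N7 drops to a single bond, and C6-C8 drops to a single bond as well. In the product the double bond of the ring lies between N7 and N9. The reacting atoms C2, N7, N9, C8 and C6 make up a ring of five atoms at the transition state, where the aldehyde carbonyl group lies s-trans to the reacting C6-C8 double bond.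

Three things are open. How large is the climb? Where on the path does the top lie? Do the two new bonds close together or one after the other?

Two conventions are needed for the walk along the path. For the energies, the level is B3LYP-D3(BJ)/def2-SVP in the gas phase and the energies are given in electronic energy, unless something else is named; a barrier is counted from the complex of the two partners. For the bonds, by bond order is meant the Wiberg bond order in the IAO basis, by charge the IAO charge.

The place to look at the start is the pair of gaps between the partners, from C2 to C6 and from N9 to C8. In the calculation, 4% into the stretch of the path in which the bonds change, the electronic energy at B3LYP-D3(BJ)/def2-SVP in the gas phase stands at 6.5 kcal/mol above the complex of the two partners; C2-C6 is 2.71 Å long (bond order 0.05), N9-C8 is 2.54 Å long (0.08).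

What comes next is the top of the profile. On its position, the transition state comes at 43% of the stretch of the path in which the bonds change. The structure optimised there has a barrier in electronic energy above the complex of the two partners at B3LYP-D3(BJ)/def2-SVP in the gas phase that comes to 16.1 kcal/mol. A single-point energy on the same geometries yields a barrier in electronic energy above the complex of the two partners at ωB97M-V/def2-TZVP//B3LYP-D3(BJ)/def2-SVP in the gas phase that comes to 18.3 kcal/mol.

How do the two new bonds compare in their timing? The computed bond orders settle it: along the path N9-C8 and C2-C6 change together.

What remains is the product end, where the same two distances are to be read again, now as bonds of the ring. Close to the end, 97% into the stretch of the path in which the bonds change, the electronic energy at B3LYP-D3(BJ)/def2-SVP in the gas phase stands at 17.2 kcal/mol below the complex of the two partners; C2-C6 is 1.66 Å long (bond order 0.89), N9-C8 is 1.61 Å long (0.92).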